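`CCCC[S:1][O:8][CH2:6][C:2]#[CH:7]`

The question is which bonds change between the two molecules of this step and how the step stands in its class. A butyl chain sits on S1 in the reactant `CCCC[S:1][O:8][CH2:6][C:2]#[CH:7]`, and S1 is bonded to O8, which carries the methylene carbon C6; C6 is joined to the alkyne carbon C2, and C2 is triply bonded to C7, a terminal carbon with one hydrogen. The product is `CCCC[S@@:1]([CH:7]=[C:2]=[CH2:6])=[O:8]`. The step drawn here, read from left to right, is a [2,3]-sigmatropic rearrangement of a propargylic sulfenate to an allenyl sulfoxide. The new bond on the product side is C7-S1, and C6-O8 is lost. C2-C6 rises to a double bond. C7-C2, triple in the reactant, is double in the product, and C2 stands between C6 and C7 as the central carbon of an allene, with C6 as its methylene end. O8-S1 rises to a double bond, and O8 is bonded to S1 alone. S1 carries the butyl chain, O8 and C7, and it is drawn as a stereocentre with a defined configuration. The geometries come from B3LYP-D3(BJ)/def2-SVP and stay the same at both levels; each reaction energy is taken between the reactant and the product, each at its lowest located minimum; all energies are electronic energies in the gas phase. For this step the calculation gives a reaction energy of 4.3 kcal/mol at B3LYP-D3(BJ)/def2-SVP and of -8.3 kcal/mol at B3LYP-D3(BJ)/def2-TZVP; the shift is -12.6 kcal/mol; the two levels give the reaction energy opposite signs. In this class, with 89 steps counted, shifts run from -12.8 kcal/mol to -11.3 kcal/mol in eight cases of ten, with a median of -11.8 kcal/mol; this step, one of those counted, lies inside that span. For a further step of this class, the class's rule gives its reaction energy at B3LYP-D3(BJ)/def2-TZVP as the one at B3LYP-D3(BJ)/def2-SVP less 11.8 kcal/mol; the margin is 1.0 kcal/mol, as far as that span reaches from the median; such a margin covers the move from one level to the other and says nothing of the error left at the second. Applied to this step, the rule turns 4.3 kcal/mol into -7.5 kcal/mol (less 11.8 kcal/mol); at B3LYP-D3(BJ)/def2-TZVP the calculation gives -8.3 kcal/mol, 0.8 kcal/mol away, inside the margin.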